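Student: How does the four-membered ring of `O=C1C[C@@H](C(F)(F)F)O1` come apart, and how high is the climb?

Start with what the drawing shows. With its labels the molecule reads `O=[C:6]1[CH2:9][C@@H:7](C(F)(F)F)[O:8]1`. The ring has four members: C6, C9, C7 and O8. C6 carries an oxygen outside the ring by a double bond. C9 is a methylene group. C7 bears one hydrogen and the trifluoromethyl group, and it is joined to the ring oxygen O8. The whole step is `O=[C:6]1[CH2:9][C@@H:7](C(F)(F)F)[O:8]1>>O=[C:6]=[CH2:9].FC(F)(F)[CH:7]=[O:8]`. Two ring bonds on opposite sides go: C9-C7 breaks, and O8-C6 breaks. What is left of the ring becomes two molecules. C9-C6 rises to a double bond in `C=C=O`. C7-O8 rises to a double bond in `O=CC(F)(F)F`.

Before any number, here is what a forecaster who saw only the structures made of this. The forecaster reasoned that the ring would open over one transition state and in a single stage, with no intermediate on the way. It thought the acyl carbon-oxygen bond O8-C6 the weaker link, and it reasoned that the lone pair on O8 could start building the new carbonyl toward C7 while that bond stretches. The forecaster pictured C9-C7 as an ordinary single bond that would have to stretch furthest, so it expected O8-C6 to change before C9-C7. The forecaster argued that trading two sigma bonds for two pi bonds should cost energy, so the transition state should be late. For the barrier, the forecaster judged that the trifluoromethyl group would give the growing aldehyde carbonyl poor support, and it expected the ketene end to get no help either.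

Now walk the computed path from the ring end to the fragment end. Two conventions come ahead of the numbers: what follows is electronic energy at B3LYP-D3(BJ)/def2-SVP in the gas phase wherever nothing else is named, with each barrier counted from the minimum at the reactant end of the path, and the bond orders are of Wiberg's kind, in the IAO basis.

Look at the two ring bonds near the start of the stretch. 2% into the stretch of the path in which the bonds change, the electronic energy at B3LYP-D3(BJ)/def2-SVP in the gas phase stands at 14.6 kcal/mol above the minimum at the reactant end of the path; C9-C7 is 1.55 Å long (bond order 0.97), O8-C6 is 1.44 Å long (0.93).

The next thing to ask is where the top of the path lies and what it costs. The transition state lies at 57% of the stretch of the path in which the bonds change. At that point the calculation finds a 56.9 kcal/mol barrier in electronic energy above the minimum at the reactant end of the path at B3LYP-D3(BJ)/def2-SVP in the gas phase. A single-point energy on the same geometries yields a 58.9 kcal/mol barrier in electronic energy above the minimum at the reactant end of the path at ωB97M-V/def2-TZVP//B3LYP-D3(BJ)/def2-SVP in the gas phase. On the height of the climb, the blind forecast of 50.0 kcal/mol for the barrier in electronic energy above the minimum at the reactant end of the path at B3LYP-D3(BJ)/def2-SVP in the gas phase came out 6.9 kcal/mol too low. As to the position of the top, the blind forecast that the transition state would be late holds: judged by how far the bond changes have come, the transition state is late.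

Do the two bonds go one by one? O8-C6 reaches half of its change at 39% of the stretch of the path in which the bonds change, and C9-C7 reaches half of its change at 54% of that stretch. Concerning the sequence, the blind forecast that O8-C6 would change before C9-C7 along the path has the numbers leaning in its favour: they put O8-C6 ahead, though not by enough on every measure for a firm call. The forecast that the path would run in one stage holds: the path has a single stage.

Finally, look at the same two distances close to the fragment end, where ketene and the aldehyde are almost apart. 97% into the stretch of the path in which the bonds change, the electronic energy at B3LYP-D3(BJ)/def2-SVP in the gas phase stands at 42.6 kcal/mol above the minimum at the reactant end of the path; C9-C7 is 2.45 Å long (bond order 0.10), O8-C6 is 2.49 Å long (0.03).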